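A: The bonds at stake in `O=[N+]([O-])c1cccc([C@@H:4]2[CH2:2][CH:3]=[N:1]2)c1>>O=[N+]([O-])c1cccc(/[CH:4]=[N:1]/[CH:3]=[CH2:2])c1` are four: C2-C4 breaks, C2-C3 rises to a double bond, N1-C4 rises to a double bond, and C3-N1 drops to a single bond.

B: Walk me round the reactant. What is bonded to what?

A: It holds a four-membered ring. Going round it, C4 carries a hydrogen and the nitrophenyl group, C2 is a methylene carbon, C3 carries a hydrogen and is double-bonded to N1, and N1 is joined to C4.

B: And the drawn product?

A: An open chain. The nitrophenyl group stays on C4, C4 is double-bonded to N1, N1 is singly bonded to C3, and C3 is double-bonded to C2, a methylene end. C2 and C4 are no longer joined, so the ring is gone.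

A: As drawn, from left to right, this step is a four-electron ring opening of a 1-azetine.

B: What stays open is where the transition state lies and how high the barrier stands. In how many stages does the path run?

A: The path runs in one stage.

B: Then let us follow it. Which conventions apply to the numbers?

A: Energies are given in electronic energy at B3LYP-D3(BJ)/def2-SVP in the gas phase, unless something else is named, and a barrier is counted from the minimum at the reactant end of the path. Also, charges are IAO charges and bond orders are Wiberg bond orders in the IAO basis.

B: Let us watch C2-C4, the bond that breaks.

A: 5% into the stretch of the path in which the bonds change, the electronic energy at B3LYP-D3(BJ)/def2-SVP in the gas phase stands at 11.3 kcal/mol above the minimum at the reactant end of the path; C2-C4 is 1.77 Å long (bond order 0.91).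

B: Where does the transition state lie?

A: The transition state lies at 41% of the stretch of the path in which the bonds change.

B: How far have the bond changes come there?

A: Judged by how far the bond changes have come, the transition state is central.

B: How high does it stand?

A: This saddle point carries a barrier of 26.7 kcal/mol in electronic energy above the minimum at the reactant end of the path at B3LYP-D3(BJ)/def2-SVP in the gas phase. Beside it stands a barrier of 30.6 kcal/mol in electronic energy above the minimum at the reactant end of the path at ωB97M-V/def2-TZVP//B3LYP-D3(BJ)/def2-SVP in the gas phase.

B: At what point of the stretch does C2-C4 reach its halfway mark?

A: C2-C4 is half changed at 44% of the stretch of the path in which the bonds change.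

B: Then look at C2-C4 once more.

A: 50% into the stretch of the path in which the bonds change, the electronic energy at B3LYP-D3(BJ)/def2-SVP in the gas phase stands at 25.4 kcal/mol above the minimum at the reactant end of the path; C2-C4 is 2.17 Å long (bond order 0.45). The point at 50% of that stretch is not the path's end: its energy stands 38.0 kcal/mol above the minimum at the product end of the path. The step carries a -12.6 kcal/mol reaction energy in electronic energy between the minima at the two ends of the path at B3LYP-D3(BJ)/def2-SVP in the gas phase.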